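Which bonds have to be made and which broken in `c1coc(/[CH:8]=[CH:2]/[CH:7]=[CH2:1])c1.O=C[C:5](Br)=[CH2:9]>>O=C[C@@:5]1(Br)[C@H:8](c2ccco2)[CH:2]=[CH:7][CH2:1][CH2:9]1`? Two bonds have to be made, C1-C9 and C8-C5, and the drawing shows no pair of atoms parting altogether. C7-C2 rises to a double bond, while C1-C7, C2-C8 and C9-C5 each drop to a single bond. The new ring holds C5, C8, C2, C7, C1 and C9, six atoms in all; the furan ring ends up on C8, the bromine and the formyl group on C5. The step drawn here, read from left to right, is a Diels-Alder reaction. The saddle point at issue is exo, with the formyl group s-cis to the C9-C5 double bond and the reacting atoms forming a ring of six.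

A sceptic has several things to pin down before trusting any single figure. How high is the barrier, in which kind of energy, and counted from where? What becomes of it when the same structures are taken to other levels, and when a surrounding medium enters?

Before a figure can mean anything, the convention must be fixed: barriers are counted from the separated molecules; unless something else is named they are given in electronic energy, in the gas phase, at ωB97M-V/def2-TZVP//B3LYP-D3(BJ)/def2-SVP. On that convention the calculation finds a barrier of 14.6 kcal/mol in electronic energy above the separated molecules at ωB97M-V/def2-TZVP//B3LYP-D3(BJ)/def2-SVP in the gas phase.

Where else can a count begin? The two partners also form a complex, and that complex offers a second zero. From there the same saddle point carries a barrier of 16.1 kcal/mol in electronic energy above the complex of the two partners at ωB97M-V/def2-TZVP//B3LYP-D3(BJ)/def2-SVP in the gas phase. How far apart do the two zeros lie at the level of the geometry itself? Counted from the complex of the two partners the barrier in electronic energy at B3LYP-D3(BJ)/def2-SVP in the gas phase is 3.8 kcal/mol higher than counted from the separated molecules. Keep basis-set superposition in mind: with a double-zeta basis, partners that sit close use each other's basis functions, so the complex and the saddle point both come out a few kcal/mol too low relative to the separated molecules.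

Now hold the structures fixed and turn to the energy method. What does each level say of this saddle point? With the saddle point and the minima on both sides kept as optimised at B3LYP-D3(BJ)/def2-SVP, the barrier in electronic energy above the separated molecules in the gas phase comes to 5.8 kcal/mol at B3LYP-D3(BJ)/def2-SVP, 9.5 kcal/mol at B3LYP-D3(BJ)/def2-TZVP, 4.7 kcal/mol at PBE0-D3(BJ)/def2-SVP, 14.1 kcal/mol at ωB97X-D/def2-TZVP and 14.6 kcal/mol at ωB97M-V/def2-TZVP. How big is each move against the geometry's own level? Take the basis set alone: in electronic energy in the gas phase, the change from B3LYP-D3(BJ)/def2-SVP to B3LYP-D3(BJ)/def2-TZVP//B3LYP-D3(BJ)/def2-SVP raises the barrier, counted from the separated molecules, by 3.7 kcal/mol. Take the functional alone: in electronic energy in the gas phase, the change from B3LYP-D3(BJ)/def2-SVP to PBE0-D3(BJ)/def2-SVP//B3LYP-D3(BJ)/def2-SVP lowers the barrier, counted from the separated molecules, by 1.1 kcal/mol. Take both at once: in electronic energy in the gas phase, the change from B3LYP-D3(BJ)/def2-SVP to ωB97X-D/def2-TZVP//B3LYP-D3(BJ)/def2-SVP raises the barrier, counted from the separated molecules, by 8.3 kcal/mol.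

Last, what does a surrounding continuum do to the count? Going from the gas phase to a conductor-like polarizable continuum model of acetonitrile at B3LYP-D3(BJ)/def2-SVP, in electronic energy, raises the barrier, counted from the separated molecules, by 1.1 kcal/mol, and going from the gas phase to the SMD (solvation model based on density) continuum model of acetonitrile at B3LYP-D3(BJ)/def2-SVP, in electronic energy, raises the barrier, counted from the separated molecules, by 1.1 kcal/mol. The second solvent gets the same pair of treatments. Going from the gas phase to a conductor-like polarizable continuum model of toluene at B3LYP-D3(BJ)/def2-SVP, in electronic energy, moves the barrier, counted from the separated molecules, by 0.5 kcal/mol, which counts as about the same, and going from the gas phase to the SMD (solvation model based on density) continuum model of toluene at B3LYP-D3(BJ)/def2-SVP, in electronic energy, moves the barrier, counted from the separated molecules, by 0.8 kcal/mol, which counts as about the same.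

Where does the step lead? The path has a reaction energy in electronic energy between the minima at the two ends of the path at B3LYP-D3(BJ)/def2-SVP in the gas phase that comes to -35.6 kcal/mol. It also has a reaction energy in electronic energy between the minima at the two ends of the path at ωB97M-V/def2-TZVP//B3LYP-D3(BJ)/def2-SVP in the gas phase that comes to -41.2 kcal/mol.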